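On seeing `CC(C)[CH:6](C)[NH2:5]` beside `[NH:1]=[C:4]=O`, the forecaster thought of a double hydrogen transfer from the amine to the carbon-nitrogen double bond of the partner. What do the drawn structures themselves require? C6-H6 breaks and C4-H6 forms, N5-H5 breaks and N1-H5 forms. The products are `[H]/[N:5]=[C:6](\C)C(C)C` and `[NH2:1][CH:4]=O`. The reacting atoms N1, H5, N5, C6, H6 and C4 form a ring of six atoms at the transition state.

How high should the barrier be? The forecaster reasoned that C4 is strongly electrophilic and would take up H6 as a hydride. It thought that the lone pair on N5 would push H6 out. The methyl and isopropyl groups on C6 were expected to stabilise the developing iminium character. Against this the forecaster argued that the acceptor would have to bend out of its near-linear shape. It reasoned that breaking a carbon-hydrogen bond is costly in itself. The forecaster assumed that the activated acceptor and the attraction between the partners would place the barrier toward the bottom of the range it thought usual for transfer hydrogenations of this kind.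

How long should the two breaking bonds be at the saddle point? The forecaster expected C6-H6 to be clearly stretched, because the hydride shift was thought to create the acidity at N5 and the basicity at N1. N5-H5 was expected to be only slightly lengthened.

What should the transition state look like as a whole? The forecaster pictured a hydride about in the middle between its two carbons and a proton that would have hardly moved. It expected only a mild change in energy, and it concluded that the transition state would be central.

The RGD1 data set gives the saddle point and the energies: electronic energies at B3LYP-D3/TZVP in the gas phase, each side as the set optimised it, each molecule on its own. Ours, on the set's geometries, are the bond orders (Wiberg, IAO basis) and the IAO charges, at B3LYP-D3(BJ)/def2-SVP. The set assigned the saddle point to this reaction with a trained classifier, and it reports no path followed from it at a DFT level.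

The first thing to know is where H6 sits between C6 and C4. The optimised saddle point has a C6-H6 distance of 1.66 Å at the transition state and a C4-H6 distance of 1.21 Å. On the breaking carbon-hydrogen bond, the forecast of 1.36 Å for C6-H6 is 0.30 Å shorter than the calculated value.

Next, where is H5 between the two nitrogen atoms? The same structure shows an N5-H5 distance of 1.05 Å and an N1-H5 distance of 1.80 Å. The forecast of 1.06 Å for N5-H5 is 0.01 Å longer than the calculated value and counts as a hit.

Distances alone do not say what share of its change each bond has made. What do the bond orders say about the pair that carries H6? C6-H6 stands at 75% of its change in bond order, and C4-H6 stands at 75% of its change in bond order. For the pair that carries H5, N5-H5 stands at 20% of its change in bond order, and N1-H5 stands at 17% of its change in bond order. Set against each other, the bond order of C6-H6 at the transition state, 0.23, is smaller than that of N5-H5, 0.75. How evenly are the four changes spread? The analysis yields a synchronicity of 0.59 at the transition state. And where does the whole set stand? On average the four forming and breaking bonds stand at 47% of their change in bond order at the transition state. As to the look of the saddle point, the blind forecast that the transition state would be central holds: the transition state is central.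

The energies remain. How do the two sides compare? The data set has a reaction energy of 2.0 kcal/mol. What does the way back cost? It comes with a reverse barrier of 31.4 kcal/mol above the separate products. And the forward climb? The calculation finds a 33.4 kcal/mol barrier above the separate reactants. For this height, the blind forecast of 29.0 kcal/mol for the barrier lies 4.4 kcal/mol under the calculated value.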